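`C[C:6]#[N:2].N#[C:9][NH:5]O`

On seeing the structures, the forecaster pictured a four-centre exchange. It reasoned that the carbon-nitrogen triple bond of one molecule would line up against a carbon-nitrogen single bond of the other. The drawn structures fix what has to happen. N5-C6 forms, N2-C9 forms and N5-C9 breaks, and the cyano group on C9 passes from N5 to N2. The product carries a hydroxyamino group and a cyano-substituted imine nitrogen on the carbon that bears the methyl group.

The forecaster argued that a four-centre process of this kind should be costly, because the orbitals could not all overlap well at once. It thought that the nitrile nitrogen would be a feeble nucleophile. The forecaster reasoned that the hydroxyl group on N5 would reduce the nucleophilicity of that nitrogen by induction, and that the lone pair on the neighbouring oxygen would give some of it back. The forecaster judged that the cyano group should make C9 electrophilic, but that lone-pair conjugation would also strengthen the bond to be cleaved. The methyl group was thought to retard attack at C6 slightly. The forecaster assumed that the step would release some energy, though not a great deal. From that balance it expected a transition state midway along the path, with the N5-C6 contact already drawn in and the N5-C9 bond clearly stretched, and it expected a high barrier.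

To name the molecules: partner A is `C[C:6]#[N:2]`, which bears N2 and C6, and partner B is `N#[C:9][NH:5]O`, which bears N5 and C9. In the optimised saddle point the reacting atoms N5, C6, N2 and C9 form a ring of four atoms, and the path runs in one stage. The vibrational analysis yields a single imaginary frequency of 518i cm-1. The geometry comes next, beginning with the bond from the hydroxyamino nitrogen to the nitrile carbon. The calculation finds N5-C6 measuring 1.76 Å at the transition state, against N5-C6 measuring 1.37 Å at the product end of the path. On this distance, the blind forecast of 1.70 Å for N5-C6 at the transition state was 0.06 Å too short, which counts as a hit. The second new contact appears as N2-C9 measuring 1.81 Å, and the product end has N2-C9 measuring 1.33 Å at the product end of the path. The bond that has to be given up starts as N5-C9 measuring 1.34 Å at the reactant end of the path, and the saddle point shows N5-C9 measuring 1.49 Å at the transition state. The forecast of 1.82 Å for N5-C9 was 0.33 Å too long.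

How much bonding has changed at this geometry is a matter of bond orders. Here the bond orders are of Wiberg's kind, in the IAO basis and the charges are IAO charges, at B3LYP-D3(BJ)/def2-SVP. The saddle point carries a bond order of 0.55 for N5-C6 at the transition state, a bond order of 0.48 for N2-C9 and a bond order of 0.86 for N5-C9. The former triple bond keeps a bond order of 2.18 for C6-N2. Expressed as progress, the three forming and breaking bonds have made 37% of their change in bond order on average. As to the place of the saddle point on the path, the blind forecast that the transition state would be central does not hold: this is an early transition state.

The height of the saddle point remains. For the energies, barriers are counted from the separated molecules; unless something else is named they are given in electronic energy, in the gas phase, at ωB97M-V/def2-TZVP//B3LYP-D3(BJ)/def2-SVP. The climb to the four-membered ring comes out as a barrier in electronic energy above the separated molecules at ωB97M-V/def2-TZVP//B3LYP-D3(BJ)/def2-SVP in the gas phase that comes to 58.0 kcal/mol. For this quantity, the blind forecast of 42.0 kcal/mol for the barrier in electronic energy above the separated molecules at ωB97M-V/def2-TZVP//B3LYP-D3(BJ)/def2-SVP in the gas phase was 16.0 kcal/mol too low.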